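Read as drawn, `C/[C:6]([N:9]=[C:1](N)N)=[C:7](/C)N>>C[C:6]1=[N:9][C:1](N)(N)[C:7]1(C)N` places two amino groups on C1, a methyl group on C6, and a methyl group and an amino group on C7. N9 bears no substituent of its own and links C1 to C6. In the reactant, C1 is doubly bonded to N9 and C6 is doubly bonded to C7, so the chain C7, C6, N9, C1 holds two double bonds joined through the single bond C6-N9. The two ends of that chain, C7 and C1, are the atoms that the drawing joins. In the product, C1-C7 is a new bond, C6-C7 drops to a single bond, C6-N9 rises to a double bond and C1-N9 drops to a single bond. One bond forms and none breaks; the other three changes are changes of order. The product is drawn with a four-membered ring containing C1, C6, C7 and N9. There C1 is bonded to three nitrogen atoms and to C7, while C7 keeps its methyl and amino groups and is bonded to both C1 and C6.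

The forecaster reasoned that the step would be a thermal four-electron ring closure of the chain. It reasoned that the two ends would start far apart and would need considerable distortion before their overlap became effective. The forecaster expected the two amino groups on C1 to lose their conjugation in the product. It judged that a ring with a single isolated double bond would be a poor trade for the conjugated chain, and it concluded that the step would be strongly uphill. An uphill step of this kind should have a transition state close to the product, so the forecaster expected C1-C7 to be short already and the transition state to be late. The forecaster pictured the new bond and the shift of the double bonds as one concerted motion, and it expected no intermediate and no shoulder on the way. The forecaster thought ring closures of this type to be among the more expensive pericyclic steps, and it expected the lost conjugation to push this barrier higher still.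

The calculated path can now be followed from the reactant end. Throughout, the level is B3LYP-D3(BJ)/def2-SVP in the gas phase and the energies are given in electronic energy, unless something else is named; a barrier is counted from the minimum at the reactant end of the path. For the contacts along the way, the bond orders are of Wiberg's kind, in the IAO basis. The contact to watch is the one between C1 and C7, the atoms that must become bonded. In the calculation, 25% into the stretch of the path in which the bonds change, the electronic energy at B3LYP-D3(BJ)/def2-SVP in the gas phase stands at 40.7 kcal/mol above the minimum at the reactant end of the path; C1-C7 is 2.37 Å long (bond order 0.15).

Where on this stretch does the saddle point lie? The transition state comes at 48% of the stretch of the path in which the bonds change. Here the step has a barrier in electronic energy above the minimum at the reactant end of the path at B3LYP-D3(BJ)/def2-SVP in the gas phase that comes to 46.6 kcal/mol, and beside it stands a barrier in electronic energy above the minimum at the reactant end of the path at ωB97M-V/def2-TZVP//B3LYP-D3(BJ)/def2-SVP in the gas phase that comes to 45.3 kcal/mol. For the height, the blind forecast of 43.0 kcal/mol for the barrier in electronic energy above the minimum at the reactant end of the path at B3LYP-D3(BJ)/def2-SVP in the gas phase lies 3.6 kcal/mol under the calculated value. The place of the saddle point comes next: the blind forecast that the transition state would be late does not hold: judged by how far the bond changes have come, the transition state is central. And the course of the path as a whole? The forecast that the path would run in one stage holds: the path runs in one stage.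

Beyond the saddle point, the same two atoms are the ones to look at. At a further point, 74% into the stretch of the path in which the bonds change, the electronic energy at B3LYP-D3(BJ)/def2-SVP in the gas phase stands at 38.4 kcal/mol above the minimum at the reactant end of the path; C1-C7 is 1.78 Å long (bond order 0.74). The point at 74% of that stretch is not the path's end: its energy stands 16.2 kcal/mol above the minimum at the product end of the path. The whole step carries a reaction energy of 22.2 kcal/mol in electronic energy between the minima at the two ends of the path at B3LYP-D3(BJ)/def2-SVP in the gas phase.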